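Student: How much does the barrier of a step like this depend on the method of calculation, and what do I allow for on a next one?

Tutor: Look at the groups in the drawing, `C[O:6][CH2:4][CH:7](N)[N:3](C)N>>C[O:6][CH:7](N)[CH2:4][N:3](C)N`, where a methoxy group sits on the methylene carbon C4 and the neighbouring carbon C7 bears an amino group, a hydrogen and the nitrogen N3. What changes in this step is this: a carbon-nitrogen bond forms, a carbon-oxygen bond forms, a carbon-nitrogen bond breaks and a carbon-oxygen bond breaks; the class of this step holds steps that start from one molecule, taken from two public data sets and computed anew, that share one pattern of such changes with it. The sorting looks at the changing bonds and at which of them share an atom, at nothing beyond in the molecule; the members hold up to 10 non-hydrogen atoms. The reactant is an open-chain methyl ether with a hydrazine unit: O6 links its methyl group to C4, and N3 carries a methyl group and an amino group of its own beside its bond to C7. The step exchanges O6 and N3 between the two carbons: C4-O6 breaks, C7-N3 breaks, C4-N3 forms and C7-O6 forms. At the saddle point C4, O6, C7 and N3 form a ring of four atoms. The product is an isomer, `C[O:6][CH:7](N)[CH2:4][N:3](C)N`, in which C7 bears O6 next to its amino group and hydrogen, and C4 bears N3. Barriers from the minimum at the reactant end of the path, in electronic energy, in the gas phase, on geometries optimised at B3LYP-D3(BJ)/def2-SVP. -2.3 kcal/mol: by so much this step's barrier moves from M06-2X/def2-TZVP, 83.6 kcal/mol, to ωB97M-V/def2-TZVP, 81.3 kcal/mol. That move has a median of -2.1 kcal/mol in its class (107 steps computed alike) and runs from -3.6 kcal/mol to -0.8 kcal/mol in eight of ten: this step lies inside that span. For a next step of this class computed alike, add the class's median to its barrier at M06-2X/def2-TZVP and allow 1.5 kcal/mol either way for the barrier at ωB97M-V/def2-TZVP: it held in eight of ten or more of these steps. Two distances for this step: 2.3 kcal/mol between its barriers at M06-2X/def2-TZVP and at ωB97M-V/def2-TZVP as they stand, 0.2 kcal/mol once the median is added (81.5 kcal/mol): the latter is within the allowance. The 107 steps counted include this step.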